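`C[N:7](C)[C:8][CH2:3]F`

Two bonds go on the board, H3-C8 and H3-C3, in `C[N:7](C)[C:8][CH2:3]F>>C[N:7](C)/[CH:8]=[CH:3]\F`. H3-C8 forms and H3-C3 breaks. As drawn, from left to right, this step is a 1,2-shift of hydrogen in a singlet carbene. On the left, C8 is the carbene carbon: it carries the dimethylamino nitrogen N7 and is joined to C3, and C3 carries the fluorine, H3 and one further hydrogen. On the right, the former H3 is bonded to C8, and C3-C8 is drawn as a double bond.

How high is the saddle point between these two structures? And when we say "the barrier", which number do we mean: the bare electronic energy, or one of the thermal quantities built on it? How far apart do those numbers stand?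

Let us fix our terms: energies are given in electronic energy at ωB97M-V/def2-TZVP//B3LYP-D3(BJ)/def2-SVP in the gas phase, unless something else is named, and a barrier is counted from the reactant at its lowest located minimum. The saddle point carries a 28.4 kcal/mol barrier in electronic energy above the reactant at its lowest located minimum at ωB97M-V/def2-TZVP//B3LYP-D3(BJ)/def2-SVP in the gas phase.

Now we walk through the kinds of energy, one at a time, beginning from that bare electronic number. Zero-point energy comes first, and the board now carries a 25.7 kcal/mol barrier in electronic energy with zero-point energy above the reactant at its lowest located minimum at ωB97M-V/def2-TZVP//B3LYP-D3(BJ)/def2-SVP in the gas phase. Enthalpy is next, and here the calculation places a 25.7 kcal/mol barrier in enthalpy above the reactant at its lowest located minimum at ωB97M-V/def2-TZVP//B3LYP-D3(BJ)/def2-SVP in the gas phase. Free energy is the next entry, where we read a 25.8 kcal/mol barrier in free energy (harmonic, 1 atm) above the reactant at its lowest located minimum at ωB97M-V/def2-TZVP//B3LYP-D3(BJ)/def2-SVP in the gas phase.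

In the treatment of low modes after Grimme, each vibration's entropy lies between that of a harmonic oscillator and that of a free rotor, the softer the vibration the closer to the rotor, while zero-point energy and enthalpy stay harmonic. We write that treatment beside the harmonic one, as a 25.8 kcal/mol barrier in free energy (low modes after Grimme, 1 atm) above the reactant at its lowest located minimum at ωB97M-V/def2-TZVP//B3LYP-D3(BJ)/def2-SVP in the gas phase.

The standard state is the last thing on our list. Staying with harmonic modes for a moment, we note a 25.8 kcal/mol barrier in free energy (harmonic, 1 M) above the reactant at its lowest located minimum at ωB97M-V/def2-TZVP//B3LYP-D3(BJ)/def2-SVP in the gas phase. With the low modes after Grimme once more, the row ends at a 25.8 kcal/mol barrier in free energy (low modes after Grimme, 1 M) above the reactant at its lowest located minimum at ωB97M-V/def2-TZVP//B3LYP-D3(BJ)/def2-SVP in the gas phase.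

Where does the step lead, once the former H3 is on C8 and C3-C8 is drawn double? We note a reaction energy of -28.6 kcal/mol in electronic energy between the minima at the two ends of the path at B3LYP-D3(BJ)/def2-SVP in the gas phase. The step ends with a reaction energy of -25.4 kcal/mol in electronic energy between the minima at the two ends of the path at ωB97M-V/def2-TZVP//B3LYP-D3(BJ)/def2-SVP in the gas phase.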